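Look at what is on the board today: `Clc1ccccc1[N:6]=[N+:8]=[N-:1].c1coc([C:5]#[CH:7])n1>>Clc1ccccc1-[n:6]1[n:8][n:1][c:5](-c2ncco2)[cH:7]1`. On the left, N6 carries a benzene ring with a chlorine on the neighbouring ring carbon, and N6 is joined through N8 to the terminal N1. In the alkyne, C5 bears the oxazole ring and C7 bears a hydrogen. Which bonds must form? N6-C7 and N1-C5 form, and the five-membered triazole ring closes. As drawn, from left to right, this step is a 1,3-dipolar cycloaddition of an azide to an alkyne.

What would you expect from these structures alone? The forecaster reasoned that the oxazole ring would lower the alkyne orbitals and help N1 attack C5, but that polarity is probably mistaken: an acceptor ring makes the far carbon, C7, the electrophilic end. It reasoned that the conjugated alkyne and the aryl azide would ease the climb, and that an uneven, polarized approach would work against that. And where should the step end? The forecaster argued that two weak pi bonds would be traded for two sigma bonds, and that conjugation of the new ring with both neighbouring rings should add slight extra stabilization.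

Now let us put a number on the climb. The level is ωB97M-V/def2-TZVP//B3LYP-D3(BJ)/def2-SVP in the gas phase, the energies are given in electronic energy and a barrier is counted from the separated molecules, unless something else is named. The calculation finds a 17.5 kcal/mol barrier in electronic energy above the separated molecules at ωB97M-V/def2-TZVP//B3LYP-D3(BJ)/def2-SVP in the gas phase. Concerning the height of that climb, the blind forecast of 23.0 kcal/mol for the barrier in electronic energy above the separated molecules at ωB97M-V/def2-TZVP//B3LYP-D3(BJ)/def2-SVP in the gas phase lies 5.5 kcal/mol over the calculated value.

But from where do you start counting? The two partners can also sit in a complex, and that complex is a starting point of its own. Counted from there, the same saddle point has a 23.8 kcal/mol barrier in electronic energy above the complex of the two partners at ωB97M-V/def2-TZVP//B3LYP-D3(BJ)/def2-SVP in the gas phase. Counted from the complex of the two partners the barrier in electronic energy at B3LYP-D3(BJ)/def2-SVP in the gas phase is 8.7 kcal/mol higher than counted from the separated molecules. One caution: in a basis of this size each partner borrows the other's basis functions once the two are close, which lowers the complex and the transition state by a few kcal/mol against the separated molecules (basis-set superposition).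

What happens if you keep the geometries and change the method? The barrier in electronic energy above the separated molecules in the gas phase, always with the saddle point and the minima on both sides as optimised at B3LYP-D3(BJ)/def2-SVP, comes to 13.1 kcal/mol at B3LYP-D3(BJ)/def2-SVP, 20.3 kcal/mol at M06-2X/def2-TZVP, 12.7 kcal/mol at PBE0-D3(BJ)/def2-SVP, 16.8 kcal/mol at ωB97X-D/def2-SVP and 17.5 kcal/mol at ωB97M-V/def2-TZVP. Take the three shifts against the geometry's own method in turn. Going from B3LYP-D3(BJ)/def2-SVP to ωB97X-D/def2-SVP//B3LYP-D3(BJ)/def2-SVP, in electronic energy in the gas phase, raises the barrier, counted from the separated molecules, by 3.7 kcal/mol. Next, going from B3LYP-D3(BJ)/def2-SVP to M06-2X/def2-TZVP//B3LYP-D3(BJ)/def2-SVP, in electronic energy in the gas phase, raises the barrier, counted from the separated molecules, by 7.2 kcal/mol. Last, going from B3LYP-D3(BJ)/def2-SVP to PBE0-D3(BJ)/def2-SVP//B3LYP-D3(BJ)/def2-SVP, in electronic energy in the gas phase, moves the barrier, counted from the separated molecules, by 0.4 kcal/mol: the two values count as about the same.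

And what about a surrounding medium? Take the cases pair by pair. At B3LYP-D3(BJ)/def2-SVP, in electronic energy, a conductor-like polarizable continuum model of acetonitrile in place of the gas phase moves the barrier, counted from the separated molecules, by 0.4 kcal/mol: the two values count as about the same. At B3LYP-D3(BJ)/def2-SVP, in electronic energy, the SMD (solvation model based on density) continuum model of acetonitrile in place of the gas phase moves the barrier, counted from the separated molecules, by 0.8 kcal/mol: the two values count as about the same. Now the second pair. At B3LYP-D3(BJ)/def2-SVP, in electronic energy, a conductor-like polarizable continuum model of toluene in place of the gas phase moves the barrier, counted from the separated molecules, by 0.3 kcal/mol: the two values count as about the same. At B3LYP-D3(BJ)/def2-SVP, in electronic energy, the SMD (solvation model based on density) continuum model of toluene in place of the gas phase moves the barrier, counted from the separated molecules, by 0.7 kcal/mol: the two values count as about the same.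

So where does the step lead? The path ends with a reaction energy of -70.6 kcal/mol in electronic energy between the minima at the two ends of the path at ωB97M-V/def2-TZVP//B3LYP-D3(BJ)/def2-SVP in the gas phase. The geometry's own method gives a reaction energy of -65.6 kcal/mol in electronic energy between the minima at the two ends of the path at B3LYP-D3(BJ)/def2-SVP in the gas phase. The separated sides show a reaction energy of -76.9 kcal/mol in electronic energy between the separate, relaxed molecules of the two sides at ωB97M-V/def2-TZVP//B3LYP-D3(BJ)/def2-SVP in the gas phase. The blind forecast of -56.0 kcal/mol for the reaction energy in electronic energy between the separate, relaxed molecules of the two sides at ωB97M-V/def2-TZVP//B3LYP-D3(BJ)/def2-SVP in the gas phase lies 20.9 kcal/mol over the calculated value.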